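In `CC[C:10](=[C:7]=[O:8])[C:5](C)=[O:1].C[C:4]#[CH:6]>>CC[c:10]1[c:7](=[O:8])[cH:6][c:4](C)[o:1][c:5]1C`, C10 bears an ethyl group and stands between two carbonyl carbons: C7, the ketene carbon with O8, and C5, which carries a methyl group and O1. On the alkyne, C4 carries a methyl group and C6 a hydrogen.

What has to happen between these atoms? O1-C4 forms and C7-C6 forms. The product ring has six atoms: O1, C4, C6, C7, C10 and C5. The step drawn here, read from left to right, is a [4+2] cycloaddition of an alpha-oxoketene with an alkyne to a 4H-pyran-4-one.

How high should the climb be, and how much energy should come out? The forecaster reasoned that the ketene would be very reactive because its cumulene would be high in energy. It thought that the alkyne should be a poorer partner because its pi system would be less polarized. The forecaster concluded that the barrier would be a balance of these two. The forecaster expected the step to release energy because two pi bonds would be traded for two sigma bonds. It reasoned that the product ring would gain conjugative stabilization across the ring oxygen and the ketone.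

Now for the height itself. Barriers are counted from the separated molecules; unless something else is named they are given in electronic energy, in the gas phase, at ωB97M-V/def2-TZVP//B3LYP-D3(BJ)/def2-SVP. The saddle point of this step stands at a barrier in electronic energy above the separated molecules at ωB97M-V/def2-TZVP//B3LYP-D3(BJ)/def2-SVP in the gas phase that comes to 22.6 kcal/mol. On the height of the climb, the blind forecast of 24.0 kcal/mol for the barrier in electronic energy above the separated molecules at ωB97M-V/def2-TZVP//B3LYP-D3(BJ)/def2-SVP in the gas phase was 1.4 kcal/mol too high, which counts as a hit.

What becomes of that height in other kinds of energy? Zero-point energy is the vibrational energy that a molecule keeps even in its lowest vibrational state. Counting it brings a barrier in electronic energy with zero-point energy above the separated molecules at ωB97M-V/def2-TZVP//B3LYP-D3(BJ)/def2-SVP in the gas phase that comes to 23.5 kcal/mol. Enthalpy comes next, with a barrier in enthalpy above the separated molecules at ωB97M-V/def2-TZVP//B3LYP-D3(BJ)/def2-SVP in the gas phase that comes to 22.8 kcal/mol.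

And free energy? Going from electronic energy to free energy (harmonic, 1 atm) at B3LYP-D3(BJ)/def2-SVP in the gas phase raises the barrier, counted from the separated molecules, by 12.7 kcal/mol. That step takes the climb to a barrier in free energy (harmonic, 1 atm) above the separated molecules at ωB97M-V/def2-TZVP//B3LYP-D3(BJ)/def2-SVP in the gas phase that comes to 35.3 kcal/mol. The treatment of the low modes is the next choice, and it gives a barrier in free energy (low modes after Grimme, 1 atm) above the separated molecules at ωB97M-V/def2-TZVP//B3LYP-D3(BJ)/def2-SVP in the gas phase that comes to 35.5 kcal/mol. Changing the standard state gives a barrier in free energy (harmonic, 1 M) above the separated molecules at ωB97M-V/def2-TZVP//B3LYP-D3(BJ)/def2-SVP in the gas phase that comes to 33.4 kcal/mol. Both changes at once give a barrier in free energy (low modes after Grimme, 1 M) above the separated molecules at ωB97M-V/def2-TZVP//B3LYP-D3(BJ)/def2-SVP in the gas phase that comes to 33.6 kcal/mol.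

Where does the step lead? The path closes with a reaction energy of -61.3 kcal/mol in electronic energy between the minima at the two ends of the path at B3LYP-D3(BJ)/def2-SVP in the gas phase. Its end points show a reaction energy of -57.0 kcal/mol in electronic energy between the minima at the two ends of the path at ωB97M-V/def2-TZVP//B3LYP-D3(BJ)/def2-SVP in the gas phase. The two sides have a reaction energy of -59.6 kcal/mol in electronic energy between the separate, relaxed molecules of the two sides at ωB97M-V/def2-TZVP//B3LYP-D3(BJ)/def2-SVP in the gas phase. The blind forecast of -52.0 kcal/mol for the reaction energy in electronic energy between the separate, relaxed molecules of the two sides at ωB97M-V/def2-TZVP//B3LYP-D3(BJ)/def2-SVP in the gas phase was 7.6 kcal/mol too high.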